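The step `COc1ccccc1[C:1]([C:9](C)=[CH2:6])=[N+:8]=[N-:4]>>COc1ccccc1[C:1]1=[C:9](C)[CH2:6][N:4]=[N:8]1` has one bond to make, C6-N4, and none to break. C6-C9 and C1-N8 drop to single bonds, C9-C1 rises to a double bond, and N8-N4 is drawn double on both sides. The step drawn here, read from left to right, is a 1,5-electrocyclisation of a vinyldiazo compound to a 3H-pyrazole. The drawn product holds a five-membered ring. The methoxyphenyl group stands on C1 and the methyl group on C9, while C6 is the methylene end that meets the terminal nitrogen N4.

Two questions stand open once the structures have been read. How high is the saddle point between reactant and product? And what does a quoted height mean, given that one saddle point can be described by several kinds of energy and from more than one zero?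

A convention comes first: read every energy as electronic energy at ωB97M-V/def2-TZVP on geometries from B3LYP-D3(BJ)/def2-SVP in the gas phase unless the sentence names something else, and every barrier as measured from the reactant at its lowest located minimum. On that footing, the calculation places the saddle point at a barrier of 24.9 kcal/mol in electronic energy above the reactant at its lowest located minimum at ωB97M-V/def2-TZVP//B3LYP-D3(BJ)/def2-SVP in the gas phase.

What happens to this figure as the bare electronic energy gives way to other kinds of energy? The first of these includes zero-point energy, for which the computed value is a barrier of 24.0 kcal/mol in electronic energy with zero-point energy above the reactant at its lowest located minimum at ωB97M-V/def2-TZVP//B3LYP-D3(BJ)/def2-SVP in the gas phase. Going from electronic energy to electronic energy with zero-point energy at B3LYP-D3(BJ)/def2-SVP in the gas phase moves the barrier, counted from the reactant at its lowest located minimum, by 0.9 kcal/mol, which counts as about the same.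

Enthalpy is the next kind, and here the step has a barrier of 23.5 kcal/mol in enthalpy above the reactant at its lowest located minimum at ωB97M-V/def2-TZVP//B3LYP-D3(BJ)/def2-SVP in the gas phase. Going from electronic energy to enthalpy at B3LYP-D3(BJ)/def2-SVP in the gas phase lowers the barrier, counted from the reactant at its lowest located minimum, by 1.4 kcal/mol.

Free energy comes after that. In the harmonic treatment, the saddle point stands at a barrier of 24.9 kcal/mol in free energy (harmonic, 1 atm) above the reactant at its lowest located minimum at ωB97M-V/def2-TZVP//B3LYP-D3(BJ)/def2-SVP in the gas phase. Going from electronic energy to free energy (harmonic, 1 atm) at B3LYP-D3(BJ)/def2-SVP in the gas phase moves the barrier, counted from the reactant at its lowest located minimum, by 0.0 kcal/mol, which counts as about the same.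

The softest vibrations call for a separate treatment. The treatment of low modes after Grimme gives each vibration an entropy between that of a harmonic oscillator and that of a free rotor, nearer the rotor the softer the vibration, while zero-point energy and enthalpy stay harmonic. With this treatment, the calculation arrives at a barrier of 24.7 kcal/mol in free energy (low modes after Grimme, 1 atm) above the reactant at its lowest located minimum at ωB97M-V/def2-TZVP//B3LYP-D3(BJ)/def2-SVP in the gas phase. Going from electronic energy to free energy (low modes after Grimme, 1 atm) at B3LYP-D3(BJ)/def2-SVP in the gas phase moves the barrier, counted from the reactant at its lowest located minimum, by 0.2 kcal/mol, which counts as about the same.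

The standard state remains to be considered. For the harmonic treatment, the figure in the second standard state is a barrier of 24.9 kcal/mol in free energy (harmonic, 1 M) above the reactant at its lowest located minimum at ωB97M-V/def2-TZVP//B3LYP-D3(BJ)/def2-SVP in the gas phase. With the low modes after Grimme, the corresponding result is a barrier of 24.7 kcal/mol in free energy (low modes after Grimme, 1 M) above the reactant at its lowest located minimum at ωB97M-V/def2-TZVP//B3LYP-D3(BJ)/def2-SVP in the gas phase.

From where is the climb counted? One molecule reacts here, so the count involves neither two partners nor a complex formed by them. Each barrier quoted so far starts from the same zero. The minimum at the reactant end of the path is a starting point of its own, and from it the calculation yields a barrier of 23.9 kcal/mol in electronic energy above the minimum at the reactant end of the path at ωB97M-V/def2-TZVP//B3LYP-D3(BJ)/def2-SVP in the gas phase.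

Where does the step lead? The step has a reaction energy in electronic energy between the minima at the two ends of the path at B3LYP-D3(BJ)/def2-SVP in the gas phase that comes to -9.1 kcal/mol. It shows a reaction energy in electronic energy between the minima at the two ends of the path at ωB97M-V/def2-TZVP//B3LYP-D3(BJ)/def2-SVP in the gas phase that comes to -16.0 kcal/mol.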